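Take the step as drawn, and look with me at the groups on and next to the reacting atoms: `COC(=O)C[C:2]#[N+:9][S-:3].C/[CH:5]=[CH:8]/C=O>>COC(=O)C[C:2]1=[N:9][S:3][C@@H:5](C)[C@@H:8]1C=O`. The step drawn here, read from left to right, is a 1,3-dipolar cycloaddition of a nitrile sulfide to an alkene. What do you see on the left? One molecule is a short chain ending in the carbon C2, triply bonded to N9, and N9 in turn carries the terminal sulfur S3. Formal charges stand on those last two atoms: plus on N9, minus on S3. C2 carries a methylene group, and that methylene group carries a methyl ester. And the partner? It is an alkene whose two carbons, C5 and C8, are joined by a double bond drawn trans. C5 bears a methyl group and a hydrogen; C8 bears a hydrogen and a formyl group.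

Which bonds change? C2-C8 forms, joining the nitrile carbon to the alkene carbon with the formyl group. S3-C5 forms, joining the sulfur to the alkene carbon with the methyl group. C2-N9 goes from the triple bond as drawn to a double bond, and C8-C5 drops to a single bond.

What is new on the right? A five-membered ring of C2, N9, S3, C5 and C8, and the formal charges are gone. C2 keeps its methylene group with the ester and now has its double bond to N9 inside the ring. C5 now bears S3 and its methyl group, C8 bears C2 and its formyl group, and each of the two is a stereocentre as drawn.

Counted from the complex of the two partners: electronic energies, gas phase, geometries from B3LYP-D3(BJ)/def2-SVP throughout. From the separated molecules this step's barrier at B3LYP/def2-SVP reads 9.3 kcal/mol; they first bind to a complex 5.3 kcal/mol below them, and from that complex the barriers here are counted. The depth of the complex is no sharp number here: in a double-zeta basis close partners borrow each other's basis functions, and that lowers both the complex and the transition state by a few kcal/mol against the separated molecules. -3.3 kcal/mol: by so much this step's barrier moves from B3LYP/def2-SVP, 14.6 kcal/mol, to B3LYP-D3(BJ)/def2-SVP, 11.3 kcal/mol. In its class, 667 steps computed alike, the same change comes to -2.7 kcal/mol in the median and to between -3.8 kcal/mol and -1.2 kcal/mol in eight of ten: this step lies inside that span. What to allow for on a next step of this class computed alike: 1.5 kcal/mol around the barrier at B3LYP/def2-SVP with the class's median added, as in eight of ten or more of these steps. On this step itself 14.6 kcal/mol with the median added gives 11.9 kcal/mol, 0.6 kcal/mol from the 11.3 kcal/mol at B3LYP-D3(BJ)/def2-SVP: within that allowance; without the median added the miss is 3.3 kcal/mol; this step is one of the 667 steps counted.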